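The problem as it is set: the reaction is `N/[CH:9]=[CH:7]/[C:8](=O)O>>O=[CH:8]O.N[C:9]#[CH:7]`. How high is the barrier, and how long are C8-H9, C9-H9 and C8-C7 at the transition state? On the convention of the answer: barriers are counted from the reactant as the data set optimised it on its own; unless something else is named they are given in electronic energy, in the gas phase, at B3LYP-D3/TZVP. The energies are the RGD1 data set's own, at B3LYP-D3/TZVP; the set assigned the saddle point to this reaction with a trained classifier and reports no path followed from it at a DFT level; bond orders and charges are ours, at B3LYP-D3(BJ)/def2-SVP on the data set's geometries.

What has to be known before anything else is which bonds change. In the reactant, H9 sits on C9, the carbon that also bears the amino group. C9 is double-bonded to C7, and C7 carries the carboxyl carbon C8. In the products, the former H9 sits on C8, which has become the carbon of `O=[CH:8]O`, and the other molecule is `[CH:7]#[C:9]N`. So C8-H9 forms, C9-H9 breaks and C8-C7 breaks. The bond C7-C9, drawn double in the reactant, is drawn triple in the product. The four atoms C9, C7, C8 and H9 make up a ring of four at the saddle point.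

What would one say from the structures alone? The forecaster reasoned that a hydrogen bridging two carbons held apart by a third atom would suffer acute angles and poor orbital overlap. It reasoned that the bonds made would not pay for the bonds given up. The forecaster thought that the amino group could support positive character on C9 as a hydride-like hydrogen leaves toward C8, but expected this help to be small. The barrier was expected to be the cost of the reaction plus a penalty for the four-membered ring. The forecaster pictured the hydrogen roughly between its two carbons and slightly closer to C8, since it assumed that the carbon-carbon bond would already be largely broken at that point.

How high, then? For this saddle point the calculation gives a barrier of 109.3 kcal/mol in electronic energy at B3LYP-D3/TZVP in the gas phase (above the reactant as the data set optimised it on its own). Held against that, the blind forecast of 78.0 kcal/mol for the barrier in electronic energy at B3LYP-D3/TZVP in the gas phase (above the reactant as the data set optimised it on its own) came out 31.3 kcal/mol too low. What does the reaction itself cost? The calculation gives a reaction energy of 58.8 kcal/mol in electronic energy at B3LYP-D3/TZVP in the gas phase (between the molecules of the two sides, each as the data set optimised it on its own). For the way back it gives a reverse barrier of 50.5 kcal/mol in electronic energy at B3LYP-D3/TZVP in the gas phase (above the separate products, each as the data set optimised it on its own).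

Where is the hydrogen? The geometry of the saddle point shows 1.26 Å for C8-H9 and 1.84 Å for C9-H9 and 1.53 Å for C8-C7 at the transition state. On the forming bond, the forecast of 1.35 Å for C8-H9 came out 0.09 Å too long, which counts as a hit. On the breaking bond, the forecast of 1.45 Å for C9-H9 came out 0.39 Å too short.

A length alone does not tell how much of a bond is left, so bond orders are needed, and they need a definition: bond orders are Wiberg bond orders in the IAO basis and charges are IAO charges, at B3LYP-D3(BJ)/def2-SVP on the data set's geometries. How far has each bond to hydrogen come? By this count C8-H9 has made 71% of its change in bond order at the transition state, and C9-H9 has made 81% of its change in bond order. And the carbon-carbon bond that has to break? Here C8-C7 has made 16% of its change in bond order, and the calculation finds a C8-C7 bond order of 0.86. So this bond is less broken at the transition state than the forecaster assumed. Set against the two bonds to hydrogen, at the transition state, C8-H9 is further along than C8-C7, and at the transition state, C9-H9 is further along than C8-C7. What of the bond that is drawn triple in the product? The calculation gives a C7-C9 bond order of 1.91 at the transition state. Does the hydrogen carry the charge of a hydride? The calculation puts a charge of -0.03 e on H9, with a charge of 0.17 e on C9 and a charge of 0.40 e on C8.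

In short: a barrier of 109.3 kcal/mol in electronic energy at B3LYP-D3/TZVP in the gas phase (above the reactant as the data set optimised it on its own); C8-H9 at 1.26 Å and C9-H9 at 1.84 Å and C8-C7 at 1.53 Å at the transition state.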